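Exam question: follow the reaction drawn below from the reactant end of its path to the product end, name the bonds that change, and state where the transition state lies and in which order the bonds move.

The answer starts at the reactant end, with `COC[CH2:7][C:6](=[O:2])[N-:1][N+:5](C)(C)C`. Its acyl carbon C6 carries a double bond to O2, a single bond to the methylene carbon C7 and a single bond to N1. N1 bears the formal negative charge and is bonded to N5, which bears the formal positive charge and three methyl groups. C7 is joined to a second methylene carbon, and that carbon carries the methoxy group.

The reaction as drawn is `COC[CH2:7][C:6](=[O:2])[N-:1][N+:5](C)(C)C>>COC[CH2:7][N:1]=[C:6]=[O:2].C[N:5](C)C`. As drawn, from left to right, this step is a Curtius-type rearrangement of an N-acyl aminimide, the carbon group passing from the acyl carbon to nitrogen as the tertiary amine leaves.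

Three drawn bonds make the change: C7-N1 forms, C7-C6 breaks and N1-N5 breaks. C6-N1 rises to a double bond, so that N1 stands between C7 and C6, and C6 stays double-bonded to O2. The products are `COC[CH2:7][N:1]=[C:6]=[O:2]`, in which C6 stands between N1 and O2, and the tertiary amine `C[N:5](C)C`, which carries N5 and its three methyl groups away.

Two conventions hold for all that comes next. Throughout, unless the sentence names something else, read every energy as electronic energy at B3LYP-D3(BJ)/def2-SVP in the gas phase and every barrier as measured from the minimum at the reactant end of the path. Likewise, bond orders are Wiberg bond orders in the IAO basis.

The bonds to look at on the path are C7-N1, C7-C6 and N1-N5. 4% of the way along the stretch of the path in which the bonds change, the electronic energy at B3LYP-D3(BJ)/def2-SVP in the gas phase lies 11.6 kcal/mol above the minimum at the reactant end of the path; C7-N1 measures 2.34 Å (bond order 0.03), C7-C6 measures 1.56 Å (0.91), N1-N5 measures 1.68 Å (0.81). The path runs in one stage.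

Do C7-N1, C7-C6 and N1-N5 change together, or one after the other? Along the path N1-N5 changes before C7-N1, and along the path N1-N5 changes before C7-C6.

At which point of the stretch does each of the three bonds reach the midpoint of its change? N1-N5 reaches half of its change at 32% of the stretch of the path in which the bonds change, C7-C6 reaches half of its change at 49% of that stretch, and C7-N1 reaches half of its change at 59% of that stretch.

Where does the transition state lie along the path? The transition state lies at 48% of that stretch.

How high is the transition state? The climb to it has a barrier of 33.9 kcal/mol in electronic energy above the minimum at the reactant end of the path at B3LYP-D3(BJ)/def2-SVP in the gas phase. Beside that figure stands a barrier of 37.9 kcal/mol in electronic energy above the minimum at the reactant end of the path at ωB97M-V/def2-TZVP//B3LYP-D3(BJ)/def2-SVP in the gas phase.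

How far have the bond changes come at the transition state? Judged by how far the bond changes have come at the transition state, 53% on average (under 40% early, over 60% late), the transition state is central; the per cent of the stretch says where it lies on the way, which is another measure.

And how does N1-N5 stand there beside C7-N1 and C7-C6? N1-N5 is further along than C7-N1 at the transition state, and at the transition state, C7-C6 is less advanced than N1-N5.

Past the transition state, the atoms to look at are again C7, N1 and N5. 76% of the way along the stretch of the path in which the bonds change, the electronic energy at B3LYP-D3(BJ)/def2-SVP in the gas phase lies 16.5 kcal/mol above the minimum at the reactant end of the path; C7-N1 measures 1.74 Å (bond order 0.71), C7-C6 measures 1.98 Å (0.17), N1-N5 measures 2.53 Å (0.02). The path goes on beyond the point at 76% of that stretch: the energy there is still 43.5 kcal/mol above the minimum at the product end of the path. The calculation finds a -27.0 kcal/mol reaction energy in electronic energy between the minima at the two ends of the path at B3LYP-D3(BJ)/def2-SVP in the gas phase.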